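`CO[C:1](C)=[C:3]=O.C1CC1[CH:4]=[O:9]`

Two bonds have to be made here, C1-C4 and C3-O9. No bond breaks outright, but C1-C3 drops to a single bond and C4-O9 drops to a single bond. On one side stands `CO[C:1](C)=[C:3]=O`, with a methoxy group and a methyl group on C1. On the other stands `[O:9]=[CH:4]C1CC1`, with a cyclopropyl group on C4. The product, `CO[C@@]1(C)C(=O)O[C@@H]1C1CC1`, is a four-membered ring of three carbons and one oxygen.

How high is the barrier to this ring, and what does each level of theory give for it? A barrier always comes with a level attached, so I want to see several side by side. The saddle point and the minima on both sides were optimised at B3LYP-D3(BJ)/def2-SVP, and every other level here is a single point on those geometries.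

What follows is electronic energy at B3LYP-D3(BJ)/def2-SVP in the gas phase wherever nothing else is named, with each barrier counted from the separated molecules. The calculation starts us off with a barrier of 17.4 kcal/mol in electronic energy above the separated molecules at B3LYP-D3(BJ)/def2-SVP in the gas phase. For the whole step, it finds a -38.6 kcal/mol reaction energy in electronic energy between the separate, relaxed molecules of the two sides at B3LYP-D3(BJ)/def2-SVP in the gas phase.

What happens to these numbers with the dispersion term taken out? The result is a barrier of 23.1 kcal/mol in electronic energy above the separated molecules at B3LYP/def2-SVP//B3LYP-D3(BJ)/def2-SVP in the gas phase. Beside it stands a -32.6 kcal/mol reaction energy in electronic energy between the separate, relaxed molecules of the two sides at B3LYP/def2-SVP//B3LYP-D3(BJ)/def2-SVP in the gas phase. At B3LYP-D3(BJ)/def2-SVP, in electronic energy, the D3(BJ) dispersion term lowers the barrier, counted from the separated molecules, by 5.7 kcal/mol.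

What does a change of basis set give? One choice yields a barrier of 16.7 kcal/mol in electronic energy above the separated molecules at B3LYP-D3(BJ)/6-31G(d)//B3LYP-D3(BJ)/def2-SVP in the gas phase. The step as a whole then comes to a -38.6 kcal/mol reaction energy in electronic energy between the separate, relaxed molecules of the two sides at B3LYP-D3(BJ)/6-31G(d)//B3LYP-D3(BJ)/def2-SVP in the gas phase. Set against B3LYP-D3(BJ)/def2-SVP, B3LYP-D3(BJ)/6-31G(d)//B3LYP-D3(BJ)/def2-SVP moves the barrier, counted from the separated molecules, by 0.6 kcal/mol, which counts as about the same, both in electronic energy in the gas phase.

The next basis set on the list yields a barrier of 21.2 kcal/mol in electronic energy above the separated molecules at B3LYP-D3(BJ)/def2-TZVP//B3LYP-D3(BJ)/def2-SVP in the gas phase. Its figure for the whole step is a -32.8 kcal/mol reaction energy in electronic energy between the separate, relaxed molecules of the two sides at B3LYP-D3(BJ)/def2-TZVP//B3LYP-D3(BJ)/def2-SVP in the gas phase. Set against B3LYP-D3(BJ)/def2-SVP, B3LYP-D3(BJ)/def2-TZVP//B3LYP-D3(BJ)/def2-SVP raises the barrier, counted from the separated molecules, by 3.8 kcal/mol, both in electronic energy in the gas phase.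

And what about a different method? One of the two remaining levels has a barrier of 18.7 kcal/mol in electronic energy above the separated molecules at M06-2X/6-31G(d)//B3LYP-D3(BJ)/def2-SVP in the gas phase. With it comes a -43.2 kcal/mol reaction energy in electronic energy between the separate, relaxed molecules of the two sides at M06-2X/6-31G(d)//B3LYP-D3(BJ)/def2-SVP in the gas phase. Set against B3LYP-D3(BJ)/def2-SVP, M06-2X/6-31G(d)//B3LYP-D3(BJ)/def2-SVP raises the barrier, counted from the separated molecules, by 1.3 kcal/mol, both in electronic energy in the gas phase.

The last level on my list has a barrier of 17.3 kcal/mol in electronic energy above the separated molecules at PBE0-D3(BJ)/def2-TZVP//B3LYP-D3(BJ)/def2-SVP in the gas phase. For the whole step, it returns a -42.4 kcal/mol reaction energy in electronic energy between the separate, relaxed molecules of the two sides at PBE0-D3(BJ)/def2-TZVP//B3LYP-D3(BJ)/def2-SVP in the gas phase. Set against B3LYP-D3(BJ)/def2-SVP, PBE0-D3(BJ)/def2-TZVP//B3LYP-D3(BJ)/def2-SVP moves the barrier, counted from the separated molecules, by 0.1 kcal/mol, which counts as about the same, both in electronic energy in the gas phase.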